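In `c1cc[c:4]([O:6]/[CH:2]=[N:9]/C2CC2)cc1>>c1cc[c:4]([N:9](C2CC2)[CH:2]=[O:6])cc1`, the bond to make is C4-N9 and the bond to break is C4-O6. The step drawn here, read from left to right, is a Chapman rearrangement. On the left stands a phenyl formimidate: a six-membered phenyl ring whose carbon C4 carries O6, and O6 is joined by a single bond to C2. C2 bears one hydrogen and a double bond to N9, and N9 carries a cyclopropyl group, a three-membered ring of carbons, joined through one of its ring carbons. C4 bears no hydrogen, and its two ring neighbours are carbons of the phenyl ring, each with one hydrogen. On the right stands a formamide, with N9 carrying three groups: the phenyl ring through C4, the cyclopropyl group, and the formyl carbon C2. C4 passes from O6 to N9, taking the whole phenyl ring with it. C2-N9 drops to a single bond. O6-C2 rises to a double bond, and O6 is now a carbonyl oxygen bound to C2 alone. A reaction energy is the difference between the reactant and the product, each at its lowest located minimum; the comparison is of electronic energies in the gas phase; one set of geometries, optimised at B3LYP-D3(BJ)/def2-SVP, serves both levels. At B3LYP-D3(BJ)/def2-SVP this step's reaction energy is -18.7 kcal/mol; at B3LYP-D3(BJ)/def2-TZVP it is -18.9 kcal/mol: the reaction energy shifts by -0.2 kcal/mol. For this class (151 counted steps), the median shift is +1.0 kcal/mol, with eight of ten between +0.2 kcal/mol and +1.6 kcal/mol; this step, one of those counted, lies under that span. As to a further step of the class, add 1.0 kcal/mol to the value at B3LYP-D3(BJ)/def2-SVP, and the result estimates its reaction energy at B3LYP-D3(BJ)/def2-TZVP, give or take 0.8 kcal/mol, as far as that span reaches from the median; what the margin covers is the shift's spread among the counted steps, not the error of either level. This step by the rule: -18.7 kcal/mol plus 1.0 kcal/mol comes to -17.7 kcal/mol; the value computed at B3LYP-D3(BJ)/def2-TZVP is -18.9 kcal/mol, a gap of 1.2 kcal/mol, outside the margin.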